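Let me see what the forecaster had in front of it. It could see the structures, the bonds that change, the level, the medium and what was asked. It could see no number of the calculation. I start from the same place, with the step as drawn: `c1coc(-c2c[cH:6][cH:3][cH:2][c:11]2[O:10][CH2:5][CH:7]=[CH2:8])c1>>C1=C(c2ccco2)[C:11](=[O:10])[C@H:2]([CH2:8][CH:7]=[CH2:5])[CH:3]=[CH:6]1`.

The step drawn here, read from left to right, is a Claisen-type [3,3]-sigmatropic rearrangement of an allyl vinyl or allyl aryl ether, sulfide or amine.

I read the left side now. A benzene ring carries O10 on C11. From O10 an allyl chain runs through C5 and C7 to C8, and the chain's double bond lies between C7 and C8. One ring neighbour of C11 holds a furan ring. The other ring neighbour is C2, which carries a hydrogen.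

Now the right side. The chain has left O10 and is attached to C2 through C8. So C2-C8 forms and O10-C5 breaks. C11-O10 rises to a double bond. C5-C7 rises to a double bond, and C7-C8 drops to a single bond. In the six-membered ring, C2-C11 and C2-C3 each drop to a single bond, and C3-C6 rises to a double bond. That ring is a benzene ring no more. It is a ketone with two ring double bonds.

What would somebody make of this with no numbers? The forecaster reasoned that the furan ring would take no direct part in the bond changes. It reasoned that the allyl chain would offer no group to loosen the breaking bond. The forecaster thought that giving up the benzene ring would be the main feature of the step. It expected the product to lie above the ether. The forecaster reasoned that this would draw the transition state toward the product. The forecaster pictured the carbon-oxygen bond stretched and the new carbon-carbon bond still long, and it guessed a figure for each. It guessed a barrier for an allyl aryl ether without activating groups in the gas phase. It concluded that the transition state would be central.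

I turn to the calculation now. At the transition state six of the labelled atoms form a ring, and its shape is a chair. Which six? O10, C11, C2, C8, C7 and C5.

I begin with the new bond. The optimised path has C2-C8 at 1.57 Å at the product end of the path, and the saddle point has C2-C8 at 2.25 Å at the transition state. The forecast of 2.25 Å for C2-C8 turned out exactly right, which counts as a hit.

Now the bond that breaks. Its path runs from O10-C5 at 1.44 Å at the reactant end of the path to O10-C5 at 2.16 Å at the transition state. The forecast of 2.05 Å for O10-C5 turned out 0.11 Å too short, which counts as a hit.

I want bond orders next. The bond orders are of Wiberg's kind, in the IAO basis and the charges are IAO charges, at B3LYP-D3(BJ)/def2-SVP. The two bonds at the heart of the step come with a C2-C8 bond order of 0.34 at the transition state and an O10-C5 bond order of 0.28. Along the chain and at the oxygen I find a C11-O10 bond order of 1.46, a C5-C7 bond order of 1.51 and a C7-C8 bond order of 1.44. Inside the six-membered ring of the ether I find a C2-C11 bond order of 1.18, a C2-C3 bond order of 1.28 and a C3-C6 bond order of 1.54.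

I check the charges at the two atoms that part company. The path has O10 with a charge of -0.37 e at the reactant end of the path and O10 with a charge of -0.46 e at the transition state. Its partner shows C5 with a charge of -0.04 e at the reactant end of the path and C5 with a charge of -0.15 e at the transition state.

How far have the two main bonds come? C2-C8 has covered 36% of the way to its product bond order. O10-C5 has covered 70% of the way to its product bond order. On average the two forming and breaking bonds stand at 53% of their change in bond order. The blind forecast that the transition state would be central holds: this is a central transition state. The path has a single stage, and at the transition state, O10-C5 is further along than C2-C8.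

That leaves the energy. What follows is electronic energy at ωB97M-V/def2-TZVP on geometries from B3LYP-D3(BJ)/def2-SVP in the gas phase, with each barrier counted from the minimum at the reactant end of the path, wherever nothing else is named. The step carries a reaction energy of 7.7 kcal/mol in electronic energy between the minima at the two ends of the path at ωB97M-V/def2-TZVP//B3LYP-D3(BJ)/def2-SVP in the gas phase.

How far does a surrounding continuum move the climb? At B3LYP-D3(BJ)/def2-SVP, in electronic energy, the SMD (solvation model based on density) continuum model of toluene in place of the gas phase moves the barrier, counted from the reactant at its lowest located minimum, by 0.2 kcal/mol: the two values count as about the same. At B3LYP-D3(BJ)/def2-SVP, in electronic energy, the SMD (solvation model based on density) continuum model of acetonitrile in place of the gas phase moves the barrier, counted from the reactant at its lowest located minimum, by 0.3 kcal/mol: the two values count as about the same.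

Now the climb itself, level by level. With the saddle point and the minima on both sides kept as optimised at B3LYP-D3(BJ)/def2-SVP, the barrier in electronic energy above the minimum at the reactant end of the path in the gas phase comes to 28.6 kcal/mol at B3LYP-D3(BJ)/def2-SVP, 35.7 kcal/mol at M06-2X/6-311+G(d,p), 37.1 kcal/mol at ωB97X-D/def2-SVP, 36.0 kcal/mol at ωB97X-D/def2-TZVP and 36.2 kcal/mol at ωB97M-V/def2-TZVP. The blind forecast of 33.0 kcal/mol for the barrier in electronic energy above the minimum at the reactant end of the path at ωB97M-V/def2-TZVP//B3LYP-D3(BJ)/def2-SVP in the gas phase turned out 3.2 kcal/mol too low.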